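Notes for later, structures as drawn: `C1C(CCCCCC)=C([C@@]2([C:1](=[CH2:9])c3ccccc3)[C@@H]1CN(C2)C)c1ccccc1.C[N:7](C)[CH2:8]>>c1ccccc1[C:1]([CH2:9][CH2:8][N:7](C)C)[C@]12[C@H](CN(C1)C)CC(=C2c1ccccc1)CCCCCC`. In the substrate, C1 carries a phenyl ring and is bonded to a ring carbon that has no hydrogen; C9 is the methylene end of the C1-C9 double bond. In the dimethylaminomethyl radical, C8 is the radical carbon, a methylene bonded to N7, and N7 carries two methyl groups. In the product, C9-C8 is a new bond, C1-C9 becomes single, and C1 is the radical carbon, bonded to its phenyl ring and to that same ring carbon.

In kind, the step is an attack of a carbon radical on the unsubstituted end of a vinyl arene.

Open questions: how high is the saddle point, does that height change with the kind of energy, and does it change with where the count begins?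

To put numbers on it, gas-phase electronic energy is meant, measured from the separated molecules, if nothing else is said. OrbMol v2 (a neural network potential) supplied both geometries and energies. The computation finds a 3.3 kcal/mol barrier above the separate molecules, in electronic energy. The path started from one starting conformer.

Now the kind of energy. The treatment of low modes after Grimme places each vibration's entropy between that of a harmonic oscillator and that of a free rotor, nearer the rotor the softer the vibration, and keeps zero-point energy and enthalpy harmonic. In free energy (1 atm, 298 K, Grimme's treatment of low modes), the barrier counted from the isolated molecules lies 14.5 kcal/mol above its value in electronic energy. The barrier comes out as a 17.8 kcal/mol barrier above the separate molecules, in free energy.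

For two partners, what is the zero: the separate molecules, or the two held together in one minimum? Counting from the partners' complex instead of the isolated molecules puts 6.1 kcal/mol on the electronic barrier. That puts the saddle point at a 9.4 kcal/mol barrier above the complex of the two partners, in electronic energy. Beside it stands an 11.3 kcal/mol barrier above the partners' complex, in free energy.

And where does the step land? This step shows a -18.5 kcal/mol reaction energy between the path's two minima (from the complex, not from the separate molecules), in electronic energy. The potential mimics ωB97M-V/def2-TZVPD. To match DFT on like steps, the energy of the separated reactants was raised by four tenths of a kcal/mol.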